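What barrier does the calculation give for the step `COC=[C:1]=[O:3].O=[C:7]=[CH:9]C(F)(F)F>>CO/C=[C:1]1/[O:3][C:7](=O)[C@H:9]1C(F)(F)F`, where does this step stand among its class, and what allowance does a next step of the class need?

The molecule `COC=[C:1]=[O:3]` carries a methoxy group on the carbon next to C1, and C1 itself bears nothing beyond that carbon and O3. The molecule `O=[C:7]=[CH:9]C(F)(F)F` carries a trifluoromethyl group and a hydrogen on C9, and C7 bears an unlabelled oxygen.

As drawn, from left to right, this step is a [2+2] cycloaddition of two ketenes to a 4-alkylidene beta-lactone (the diketene type).

Each molecule brings two adjacent double bonds. In the methoxy-bearing ketene they lie on either side of C1, running from the methoxy-bearing carbon to O3. In the trifluoromethyl-bearing ketene they lie on either side of C7, running from C9 to the unlabelled oxygen. Two bonds form. C9-C1 forms between the end carbon of the trifluoromethyl-bearing ketene and the central carbon of the methoxy-bearing ketene. C7-O3 forms between the central carbon of the trifluoromethyl-bearing ketene and the oxygen of the methoxy-bearing ketene. C9-C7 drops to a single bond, and C1-O3 drops to a single bond. The double bond from C1 to the methoxy-bearing carbon and the double bond from C7 to its unlabelled oxygen stay as drawn.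

The product `CO/C=[C:1]1/[O:3][C:7](=O)[C@H:9]1C(F)(F)F` has a new four-membered ring of C1, O3, C7 and C9. C1 now bears O3, C9 and an exocyclic double bond to the methoxy-bearing carbon. C7 is a carbonyl carbon joined to O3 and C9. C9 is a stereocentre that bears its hydrogen and the trifluoromethyl group.

The geometries come from B3LYP-D3(BJ)/def2-SVP; the barriers, electronic energies in the gas phase, count from the separated molecules. Between B3LYP-D3(BJ)/def2-SVP and B3LYP-D3(BJ)/def2-TZVP this step's barrier moves by +4.3 kcal/mol: from 16.6 kcal/mol to 20.9 kcal/mol. Over 266 steps of the class, computed alike, that change has a median of +2.5 kcal/mol; its middle eight tenths run from +1.2 kcal/mol to +3.4 kcal/mol: this step lies over the upper end of that span. For a next step of this class computed alike: add the class's median to the barrier at B3LYP-D3(BJ)/def2-SVP and allow for 1.3 kcal/mol: so near the sum came to the barrier at B3LYP-D3(BJ)/def2-TZVP in eight of ten or more of these steps. For this step the sum did not come within the allowance: 19.1 kcal/mol, 1.8 kcal/mol from its barrier at B3LYP-D3(BJ)/def2-TZVP.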